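`CO[B-:1](OC)([c:6]1ccccc1F)[N:7](C)[Cl:4]`

Start with boron B1 as drawn: it carries two methoxy groups, nitrogen N7 and the aryl ring through C6, and it bears a formal negative charge. What sits on N7? A methyl group and the chlorine Cl4. You will also find a fluorine on the ring carbon next to C6. Now read the whole reaction: `CO[B-:1](OC)([c:6]1ccccc1F)[N:7](C)[Cl:4]>>CO[B:1](OC)[N:7](C)[c:6]1ccccc1F.[Cl-:4]`.

As drawn, from left to right, this step is a shift of carbon from boron to nitrogen with loss of chloride.

The bonds to follow are these: C6-N7 forms, while C6-B1 and N7-Cl4 break.

What would you expect from the structures alone? The forecaster reasoned that one intramolecular motion would do all of this. The forecaster pictured C6 partly bonded to both B1 and N7 on the way across, with the ring's pi system stabilising the partial positive character there. The two methoxy groups should donate into boron and make the aryl ring easier to release. The methyl group on N7 was thought to be a mild donor that would leave the approach unhindered. The fluorine would withdraw electron density and should make the ring slightly less willing to migrate. The forecaster concluded its barrier estimate from these effects.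

The overall energy change was judged from the bonds. The forecaster reasoned that a weak nitrogen-chlorine bond and a carbon-boron bond would be traded for a strong carbon-nitrogen bond. The forecaster also argued that the neutral boron would gain pi donation from the nitrogen lone pair, and that tetrahydrofuran as a continuum would stabilise the departing chloride well.

So how high is the barrier? Here is the frame for every number that comes next: the level is ωB97M-V/def2-TZVP//B3LYP-D3(BJ)/ma-def2-SVP (with p functions on hydrogen) in a conductor-like polarizable continuum model of tetrahydrofuran, the energies are given in electronic energy and a barrier is counted from the reactant at its lowest located minimum, unless something else is named; the geometries were optimised in that medium too. The calculation finds a 24.5 kcal/mol barrier at ωB97M-V/def2-TZVP//B3LYP-D3(BJ)/ma-def2-SVP (with p functions on hydrogen) in a conductor-like polarizable continuum model of tetrahydrofuran, in electronic energy, above the reactant at its lowest located minimum. As for the height of this climb, the blind forecast of 14.0 kcal/mol for the barrier in electronic energy above the reactant at its lowest located minimum at ωB97M-V/def2-TZVP//B3LYP-D3(BJ)/ma-def2-SVP (with p functions on hydrogen) in a conductor-like polarizable continuum model of tetrahydrofuran turned out 10.5 kcal/mol too low.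

But which barrier do you mean? Take the kinds of energy in turn. Zero-point energy comes first, and here you get a 23.5 kcal/mol barrier at ωB97M-V/def2-TZVP//B3LYP-D3(BJ)/ma-def2-SVP (with p functions on hydrogen) in a conductor-like polarizable continuum model of tetrahydrofuran, in electronic energy with zero-point energy, above the reactant at its lowest located minimum. For enthalpy, you get a 23.7 kcal/mol barrier at ωB97M-V/def2-TZVP//B3LYP-D3(BJ)/ma-def2-SVP (with p functions on hydrogen) in a conductor-like polarizable continuum model of tetrahydrofuran, in enthalpy, above the reactant at its lowest located minimum.

The free energy of activation is the free-energy difference between the saddle point and the starting minimum, the quantity that enters the rate of a step. In the harmonic treatment, the step has a 22.9 kcal/mol barrier at ωB97M-V/def2-TZVP//B3LYP-D3(BJ)/ma-def2-SVP (with p functions on hydrogen) in a conductor-like polarizable continuum model of tetrahydrofuran, in free energy (harmonic, 1 atm), above the reactant at its lowest located minimum. Treat the low modes differently and you arrive at a 23.1 kcal/mol barrier at ωB97M-V/def2-TZVP//B3LYP-D3(BJ)/ma-def2-SVP (with p functions on hydrogen) in a conductor-like polarizable continuum model of tetrahydrofuran, in free energy (low modes after Grimme, 1 atm), above the reactant at its lowest located minimum. The standard state is your final choice, and it brings you to a 23.1 kcal/mol barrier at ωB97M-V/def2-TZVP//B3LYP-D3(BJ)/ma-def2-SVP (with p functions on hydrogen) in a conductor-like polarizable continuum model of tetrahydrofuran, in free energy (low modes after Grimme, 1 M), above the reactant at its lowest located minimum.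

Where does the count begin? So far it has begun at the reactant's lowest minimum. The path has a minimum of its own on the reactant side, and that gives you a second zero. Counted from there, the step has a 21.5 kcal/mol barrier at ωB97M-V/def2-TZVP//B3LYP-D3(BJ)/ma-def2-SVP (with p functions on hydrogen) in a conductor-like polarizable continuum model of tetrahydrofuran, in electronic energy, above the minimum at the reactant end of the path.

And where does the step lead?

The step delivers a -64.2 kcal/mol reaction energy at ωB97M-V/def2-TZVP//B3LYP-D3(BJ)/ma-def2-SVP (with p functions on hydrogen) in a conductor-like polarizable continuum model of tetrahydrofuran, in electronic energy, between the minima at the two ends of the path.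

It also shows a -73.0 kcal/mol reaction energy at B3LYP-D3(BJ)/ma-def2-SVP (with p functions on hydrogen) in a conductor-like polarizable continuum model of tetrahydrofuran, in electronic energy, between the minima at the two ends of the path.

It further carries a -57.6 kcal/mol reaction energy at ωB97M-V/def2-TZVP//B3LYP-D3(BJ)/ma-def2-SVP (with p functions on hydrogen) in a conductor-like polarizable continuum model of tetrahydrofuran, in electronic energy, between the separate, relaxed molecules of the two sides.

The blind forecast of -50.0 kcal/mol for the reaction energy in electronic energy between the separate, relaxed molecules of the two sides at ωB97M-V/def2-TZVP//B3LYP-D3(BJ)/ma-def2-SVP (with p functions on hydrogen) in a conductor-like polarizable continuum model of tetrahydrofuran turned out 7.6 kcal/mol too high.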